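The forecaster's first thought on seeing the structures went to the acetyl group and where it would end up. The step as drawn is `C[C:9](=O)[O:2]/[CH:6]=[CH:1]\[CH:7]=[N:4]\c1ccccc1F>>C[C:9](=O)[N:4](c1ccccc1F)/[CH:7]=[CH:1]\[CH:6]=[O:2]`. As drawn, from left to right, this step is a 1,5-shift of an acyl group from oxygen to nitrogen.

Which bonds must change? In the reactant, O2 is bonded to C6 and to C9 of the acetyl group. C6 carries a double bond to C1, C1 is joined to C7, and C7 carries a double bond to N4, which bears the fluorophenyl ring. In the product, N4 bears C9, C7 and that ring, and O2 is the aldehyde oxygen on C6. The N4-C9 bond forms and the O2-C9 bond breaks. C7-C1 rises to a double bond. C6-O2 rises to a double bond. N4-C7 drops to a single bond. C1-C6 drops to a single bond.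

How would the acetyl group make the trip? The forecaster pictured it walking from O2 to N4 across the bridge of C6, C1 and C7. The forecaster reasoned that the cis double bond would bring N4 close to C9. It reasoned that N4 would attack C9 as a nucleophile and that O2 would leave in the same motion. The forecaster concluded that no separate intermediate would be needed.

How high should that climb be? The forecaster reasoned that the fluorophenyl group would make N4 a weaker nucleophile and raise the barrier somewhat. It argued that the gas phase would further penalise the charge separation of the attack. The forecaster concluded that a cyclic shift with its ends already close would still cost less than breaking bonds stepwise.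

What would the transition state look like? The forecaster expected the new bond from N4 to C9 to be still long there. It expected the bond from O2 to C9 to be stretched well beyond a normal ester bond. The forecaster judged that partial bonding to both heteroatoms at once would make the transition state central.

What height does the calculation reach? What follows is electronic energy at ωB97M-V/def2-TZVP on geometries from B3LYP-D3(BJ)/def2-SVP in the gas phase wherever nothing else is named, with each barrier counted from the minimum at the reactant end of the path. With the saddle point and the minima on both sides kept as optimised at B3LYP-D3(BJ)/def2-SVP, the barrier in electronic energy above the minimum at the reactant end of the path in the gas phase comes to 8.9 kcal/mol at B3LYP-D3(BJ)/def2-SVP, 9.2 kcal/mol at B3LYP-D3(BJ)/6-31G(d), 12.0 kcal/mol at M06-2X/6-31G(d), 12.5 kcal/mol at M06-2X/def2-TZVP and 11.0 kcal/mol at ωB97M-V/def2-TZVP. The blind forecast of 27.0 kcal/mol for the barrier in electronic energy above the minimum at the reactant end of the path at ωB97M-V/def2-TZVP//B3LYP-D3(BJ)/def2-SVP in the gas phase was 16.0 kcal/mol too high.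

Where does the path come to rest? This step has a reaction energy in electronic energy between the minima at the two ends of the path at ωB97M-V/def2-TZVP//B3LYP-D3(BJ)/def2-SVP in the gas phase that comes to -3.4 kcal/mol.

Does a surrounding continuum change the barrier? Going from the gas phase to the SMD (solvation model based on density) continuum model of acetonitrile at B3LYP-D3(BJ)/def2-SVP, in electronic energy, moves the barrier, counted from the reactant at its lowest located minimum, by 0.9 kcal/mol, which counts as about the same. Going from the gas phase to the SMD (solvation model based on density) continuum model of toluene at B3LYP-D3(BJ)/def2-SVP, in electronic energy, moves the barrier, counted from the reactant at its lowest located minimum, by 0.7 kcal/mol, which counts as about the same.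

What motion carries the atoms across the top? The transition state has a single imaginary frequency of 326i cm-1. N4-C9 makes up 66% of the stretching of the two forming and breaking bonds in the imaginary mode, and O2-C9 makes up 34% of the stretching of the two forming and breaking bonds in the imaginary mode.

Next, the forming bond. Two values frame it: N4-C9 at 1.45 Å at the product end of the path and N4-C9 at 1.84 Å at the transition state. The forecast of 1.95 Å for N4-C9 was 0.11 Å too long, which counts as a hit.

The breaking bond comes next. It runs from O2-C9 at 1.39 Å at the reactant end of the path to O2-C9 at 1.61 Å at the transition state. The forecast of 1.80 Å for O2-C9 was 0.19 Å too long.

What happens to the charges on the three atoms at the reacting centre? The charges are IAO charges and the bond orders are of Wiberg's kind, in the IAO basis, at B3LYP-D3(BJ)/def2-SVP. The nitrogen carries -0.28 e on N4 at the reactant end of the path and then -0.18 e on N4 at the transition state. The oxygen carries -0.32 e on O2 at the reactant end of the path and then -0.35 e on O2 at the transition state. The carbonyl carbon carries 0.54 e on C9 at the reactant end of the path and then 0.51 e on C9 at the transition state.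

What do the bonds of the bridge look like at that point? The structure has a C7-C1 bond order of 1.27 and a C1-C6 bond order of 1.50. Beside these stand a C6-O2 bond order of 1.31 and an N4-C7 bond order of 1.57.

Last comes the position of the transition state along the path. The two bonds that form and break show an N4-C9 bond order of 0.47 and an O2-C9 bond order of 0.62. N4-C9 has covered 47% of the way to its product bond order, and O2-C9 has covered 36% of the way to its product bond order. On average the two forming and breaking bonds stand at 42% of their change in bond order, with a synchronicity of 0.87 at the transition state. The blind forecast that the transition state would be central holds: the transition state is central.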